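The forecaster had the drawn structures and the list of bonds that change, and no number from any calculation: `c12cc(Cl)c(Cl)cc1[C@@H](c1ccccc1)[N+:8]([CH2:1][CH:9]=[CH2:7])([O-:6])[C@@H]2c1ccccc1>>[C@@H]1(c2ccccc2)c2c(cc(c(c2)Cl)Cl)[C@H]([N:8]1[O:6][CH2:7][CH:9]=[CH2:1])c1ccccc1`. The drawing shows a [2,3]-sigmatropic shift of an N-allyl amine oxide. On the left, N8 carries a formal positive charge and four neighbours: O6 with a formal negative charge, the allyl carbon C1, and two ring carbons. Those two ring carbons each bear a phenyl group and belong to a five-membered ring fused to a benzene ring with two chlorine atoms. On the right, N8 is neutral and O6 bears the allyl chain through C7. C7-O6 forms and C1-N8 breaks. C7-C9 falls to a single bond and C9-C1 rises to a double bond.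

The forecaster reasoned that the step would remove the charge separation between nitrogen and oxygen. It thought the two carbons bearing phenyl groups would press on the nitrogen, and that losing its fourth substituent would lower the barrier slightly. The forecaster argued that the two chlorines would make the amine a slightly better leaving group. In the forecaster's view this would help only a little. The forecaster reasoned that charge separation would fall toward the transition state in the gas phase, and it concluded that the barrier would sit below those of simple analogues. The forecaster expected C1-N8 to be stretched at the transition state. It expected the forming C7-O6 to be the longer of the two there.

For the numbers, the scale is gas-phase electronic energy, from the minimum on the reactant side. Behind the energies and structures stands OrbMol v2, a neural network potential. The step comes with a -12.2 kcal/mol reaction energy from one end of the path to the other. The calculation puts the step at a barrier of 22.7 kcal/mol, and the blind forecast of 17.0 kcal/mol for the barrier lies 5.7 kcal/mol under the calculated value. One initial conformer stands behind the barrier.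

For the bonds, GFN2-xTB yielded the Wiberg bond orders. The saddle point shows C7-O6 with a bond order of 0.44 at the transition state and C1-N8 with a bond order of 0.36. The allyl chain carries C9-C1 with a bond order of 1.48 and C7-C9 with a bond order of 1.42.

Now the lengths. For the bond that breaks, the computed structures have C1-N8 measuring 1.50 Å at the path's start. Next comes C1-N8 at 2.00 Å at the saddle point. The forecast of 1.98 Å for C1-N8 is 0.02 Å shorter than the calculated value. For the bond that forms, the computed geometry shows a C7-O6 length of 1.43 Å in the path's last minimum. Beside it stands C7-O6 at 1.94 Å at the saddle point. On this bond, the forecast of 2.15 Å for C7-O6 is 0.21 Å longer than the calculated value. The guess that C7-O6 would be longer than C1-N8 at the saddle point did not hold. The potential was trained to match ωB97M-V/def2-TZVPD. The energy of the saddle point was lowered by three tenths of a kcal/mol, a shift fitted to DFT on similar steps.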